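`c1ccc([N+:4](=[CH2:7])[O-:2])cc1.FC(F)(F)[C:9]#[CH:1]`

We begin with what both reactions share. In each, the alkyne `[CH:1]#[C:9]C(F)(F)F`, with its trifluoromethyl group on C9 and a hydrogen on C1, meets a nitrone whose methylene end is C7 and whose oxygen is O2. We draw the new bonds on the board: C7-C9 forms, O2-C1 forms, and a ring of five atoms closes through C7, C9, C1, O2 and N4. C7-N4 drops to a single bond, and C1-C9 drops from a triple to a double bond.

Now the one thing we alter. In `[CH2:7]=[N+:4]([O-:2])c1ccccc1` the group on N4 is phenyl, and in `[CH2:7]=[N+:4]([O-:2])CC` it is ethyl. As drawn, N4 gains no new bond and loses none, yet it stands next to C7 and O2, the two nitrone atoms that each take on a new bond. What does that swap do to the barrier? Does either new bond run ahead at the transition state? Where does each reaction end?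

For the energies, unless something else is named, an energy here is an electronic energy at ωB97M-V/def2-TZVP on geometries from B3LYP-D3(BJ)/def2-SVP in the gas phase, and a barrier is counted from the separated molecules. Put the two nitrones side by side, and going from the ethyl member to the phenyl member lowers the barrier in electronic energy above the separated molecules at ωB97M-V/def2-TZVP//B3LYP-D3(BJ)/def2-SVP in the gas phase by 1.5 kcal/mol, from 6.6 kcal/mol to 5.1 kcal/mol.

Now we look inside each transition state. The bond orders are of Wiberg's kind, in the IAO basis and the charges are IAO charges, at B3LYP-D3(BJ)/def2-SVP. C7 and O2 are both bonded to N4, so we ask about C7-C9 and O2-C1 as a pair. Which has come further in the phenyl member? C7-C9 and O2-C1 are about equally far along at the transition state of the phenyl member. Turning to the ethyl group on N4, C7-C9 and O2-C1 are about equally far along at the transition state of the ethyl member.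

Where on the path does each saddle point lie? The transition state is early in both members. Next we set the bond progress, the charges on the four atoms that take on new bonds, and the evenness of the bond changes next to each other. The two members are about the same in the mean share of their change in bond order that the two forming bonds have made, the charge on C7, the charge on O2, the charge on C9, the charge on C1 and the synchronicity, all at the transition state.

Then the end of the step, where the five-membered rings of `FC(F)(F)C1=CON(c2ccccc2)C1` and `CCN1CC(C(F)(F)F)=CO1` stand complete. The reaction energy in electronic energy between the separate, relaxed molecules of the two sides at ωB97M-V/def2-TZVP//B3LYP-D3(BJ)/def2-SVP in the gas phase for the phenyl member, -60.8 kcal/mol, is lower than that for the ethyl member, -57.9 kcal/mol.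

Back at the barrier for a final look, the barrier in electronic energy above the separated molecules at B3LYP-D3(BJ)/def2-SVP in the gas phase for the phenyl member, -0.3 kcal/mol, is lower than that for the ethyl member, 1.3 kcal/mol.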